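Student: For the step `CC[C:8]#[N+:9][N-:3]C.C/[CH:7]=[CH:1]\CC#N>>CC[C:8]1=[N:9][N:3](C)[C@H:7](C)[C@@H:1]1CC#N`, how high is the barrier, and what does the transition state look like?

Tutor: The first thing the forecaster thought on seeing these structures was that the carbon end, C8, should engage the alkene first. Let us read what is drawn before we follow that idea. C8 carries an ethyl group and is triple-bonded to N9. N9 bears the formal plus charge and is joined to N3, which bears the formal minus charge and a methyl group. On the other molecule a double bond links C7, which carries a methyl group, to C1, which carries a cyanomethyl group. The bonds that must form are C8-C1 and N3-C7, and C1-C7 drops to a single bond while C8-N9 drops to a double bond. The product holds a five-membered ring of C8, N9, N3, C7 and C1.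

As drawn, from left to right, this step is a 1,3-dipolar cycloaddition of a nitrile imine to an alkene.

Partner A is `CC[C:8]#[N+:9][N-:3]C`, which bears N3, C8 and N9, and partner B is `C/[CH:7]=[CH:1]\CC#N`, which bears C1 and C7.

With the atoms named, we can follow the reasoning step by step. The forecaster reasoned that C8 had the larger frontier orbital coefficients of the two ends of partner A. It thought that the cyanomethyl group on C1 would slightly lower the alkene orbital energy through its inductive pull. The forecaster argued that this would make C1 the better partner for a nucleophilic C8. It concluded that the C8-C1 bond would be more advanced at the transition state than the N3-C7 bond. It therefore expected a short forming C8-C1 distance, and it expected a longer forming N3-C7 distance. The forecaster judged that substituents on both alkene carbons would raise the barrier. It also reasoned that bringing two partners into one tight arrangement would carry an entropic cost in free energy. The forecaster reasoned that these costs should enter its figure for the barrier. It pictured a transition state midway along the path.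

Now to the calculation, and to the geometry of the saddle point. The forming carbon-carbon contact comes out with C8-C1 at 2.38 Å at the transition state. As for that distance, the forecast of 2.22 Å for C8-C1 came out 0.16 Å too short. On the nitrogen side the optimised structure has N3-C7 at 2.30 Å. The forecast of 2.48 Å for N3-C7 came out 0.18 Å too long. For scale, the product has C8-C1 at 1.52 Å at the product end of the path and N3-C7 at 1.47 Å.

How far have the bonds come at that point? The charges are IAO charges and the bond orders are of Wiberg's kind, in the IAO basis, at B3LYP-D3(BJ)/def2-SVP. On that scale the forming bonds show a C8-C1 bond order of 0.25 at the transition state and an N3-C7 bond order of 0.25. The bonds already present show a C8-N9 bond order of 2.09, a C1-C7 bond order of 1.63 and an N9-N3 bond order of 1.42. On average the two forming bonds stand at 25% of their change in bond order. The blind forecast that the transition state would be central does not hold: the transition state is early. On the balance between the two new bonds, N3-C7 and C8-C1 are about equally far along at the transition state, with a synchronicity of 1.00 at the transition state. The path has a single stage, and along the path C8-C1 and N3-C7 change together.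

Next, the charge. Partner A has given up 0.07 e of charge at the transition state, and partner B has taken up 0.07 e of charge at the transition state. At the nitrogen end the path takes us from N3 with a charge of -0.30 e at the reactant end of the path to N3 with a charge of -0.21 e at the transition state. At the carbon end of the same partner it takes us from C8 with a charge of -0.04 e at the reactant end of the path to C8 with a charge of 0.02 e at the transition state. Partner A carries the HOMO of partner A at -5.7 eV at B3LYP-D3(BJ)/def2-SVP, and partner B carries the HOMO of partner B at -7.4 eV at B3LYP-D3(BJ)/def2-SVP. Turning to the frontier orbitals of the two partners, the gap from the HOMO of partner A to the LUMO of partner B at B3LYP-D3(BJ)/def2-SVP, 5.5 eV, is smaller than the gap from the HOMO of partner B to the LUMO of partner A at B3LYP-D3(BJ)/def2-SVP, 7.2 eV.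

That leaves the energy you asked about. Here the level is ωB97X-D/def2-TZVP//B3LYP-D3(BJ)/def2-SVP in the gas phase, energies are told in free energy (harmonic, 1 M) and a barrier is measured from the complex of the two partners, save where something else is named. The whole step comes with a -52.3 kcal/mol reaction energy in free energy (harmonic, 1 M) between the minima at the two ends of the path at ωB97X-D/def2-TZVP//B3LYP-D3(BJ)/def2-SVP in the gas phase. For the climb itself the calculation gives a barrier that comes to 17.5 kcal/mol in free energy (harmonic, 1 M) above the complex of the two partners at ωB97X-D/def2-TZVP//B3LYP-D3(BJ)/def2-SVP in the gas phase. The blind forecast of 25.0 kcal/mol for the barrier in free energy (harmonic, 1 M) above the complex of the two partners at ωB97X-D/def2-TZVP//B3LYP-D3(BJ)/def2-SVP in the gas phase came out 7.5 kcal/mol too high.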